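At the reactant end of the path, every atom is still bonded as on the left of this reaction: `C[C:2](=[O:9])[N:6](C(F)F)[Si:4](C)(C)C>>C/[C:2]([O:9][Si:4](C)(C)C)=[N:6]\C(F)F`. As drawn, from left to right, this step is a 1,3-shift of a silyl group from nitrogen to oxygen.

Draw the left side out and count neighbours, the way you would check a structure in a notebook. The starting molecule, `C[C:2](=[O:9])[N:6](C(F)F)[Si:4](C)(C)C`, is an amide of acetic acid, and its nitrogen carries no hydrogen. Start with C2, the carbonyl carbon. It has three neighbours: a methyl group, O9 through a double bond, and N6 through a single bond. N6 also has three neighbours: C2, a difluoromethyl group and Si4. That difluoromethyl group is one carbon bearing one hydrogen and two fluorine atoms. Si4 is the silicon of a trimethylsilyl group, so it carries three methyl groups and has N6 as its fourth neighbour. O9 has C2 as its one neighbour.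

Now look at the right side, `C/[C:2](=[N:6]\C(F)F)[O:9][Si:4](C)(C)C`, and compare it atom by atom. This is a silyl imidate. Si4 still carries its three methyl groups, but its fourth neighbour is now O9. N6 has two neighbours, C2 and the difluoromethyl group, and C2 still has its methyl group, O9 and N6 around it.

Four bond changes connect the two drawings. The new bond Si4-O9 forms. Si4-N6 breaks. C2-O9 drops to a single bond. N6-C2 rises to a double bond. The silicon therefore moves between two atoms that are both attached to C2, and its three methyl groups travel with it. The chain N6, C2, O9 stays connected from one end of the reaction to the other, with the same three atoms in the same sequence, and only the placing of its double bond changes. On the reacting atoms, then, the groups that stay in place are the methyl group on C2 and the difluoromethyl group on N6, and each is drawn on the same atom at both ends of the reaction.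

At B3LYP-D3(BJ)/def2-SVP in the gas phase: electronic energies, counted from the minimum at the reactant end of the path; a bond's progress is the share made of its change in Wiberg bond order between the path's two ends. 18.3 kcal/mol up to the saddle point, +3.5 kcal/mol from end to end of the path. The saddle point in numbers: Si4-O9 1.99 Å (bond order 0.41) and Si4-N6 2.10 Å (bond order 0.41). On the mean the two forming and breaking bonds have come 52% of their way at the saddle point; the 46 steps of its class computed alike show a median of 51%, eight of ten between 48% and 55%: this step lies inside that span. Cut in two at their median reaction energy, +9.2 kcal/mol, these steps part so: the less uphill half has its saddle points at a median of 49%, the other half at 53%: in this class the bonds have come less far at the saddle points of the less uphill steps; this step is of the less uphill half. Three classes, computed alike and ordered by their median reaction energies, each with that median and, behind it, the median of how far the bonds have come at its saddle points: a 1,3-dipolar cycloaddition of a nitrile sulfide to an alkyne, 205 steps: -75.4 kcal/mol, 18%; a retro-Diels-Alder loss of an alkene from a bicyclooctadiene to an arene, 43 steps: -10.3 kcal/mol, 50%; this step's class, 46 steps: +9.2 kcal/mol, 51%. A next step of this step's class has 4 points to allow for around the class's median: eight of ten or more of its steps keep within that; less far the less uphill that next step is.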